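`C[N+:5]([B-:6](F)(F)[CH2:9][C:7](c1ccoc1)=[CH2:4])=[CH2:2]`

Let us start with two bonds, C4-C2 and C9-B6, and you can read both off the drawing: `C[N+:5]([B-:6](F)(F)[CH2:9][C:7](c1ccoc1)=[CH2:4])=[CH2:2]>>C[N:5]([B:6](F)F)[CH2:2][CH2:4][C:7](c1ccoc1)=[CH2:9]`. C4-C2 forms and C9-B6 breaks. As drawn, from left to right, this step is a transfer of the allyl group from boron to the imine carbon within the adduct of an allylborane with an imine, over a ring of six, giving an aminoborane. What else changes in the drawing? C7-C9 rises to a double bond, C4-C7 drops to a single bond, and N5-C2 drops to a single bond.

Now meet the neighbours. C2 is a methylene end, double-bonded to N5, and N5 also carries a methyl group. B6 carries two fluorines and a formal minus charge, N5 a formal plus, and the product as drawn has neither charge. C4 is the other methylene end, and C7, which stands between C4 and C9, carries the furan ring. Walk round C2, N5, B6, C9, C7 and C4 and you have the ring of six atoms, a boat at the saddle point.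

So what should you ask? How long are the two reacting bonds at the saddle point, how far has each come, how high is the climb, and where does the step end?

By bond order is meant the Wiberg bond order in the IAO basis, by charge the IAO charge, at B3LYP-D3(BJ)/def2-SVP. The optimised saddle point has lengths of 2.09 Å for C4-C2 and 1.83 Å for C9-B6 at the transition state. For comparison, look at the ends of the path, with a C9-B6 distance of 1.63 Å at the reactant end of the path and a C4-C2 distance of 1.55 Å at the product end of the path. In bond order, the saddle point shows C4-C2 with a bond order of 0.46 at the transition state and C9-B6 with a bond order of 0.60. How far has each come? C4-C2 has covered 47% of the way to its product bond order, and C9-B6 has covered 32% of the way to its product bond order. Where between reactant and product does this point lie? The two forming and breaking bonds have made 39% of their change in bond order on average, and the saddle point is early.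

What about the other bonds of the ring? The same structure has C7-C9 with a bond order of 1.28 at the transition state, C4-C7 with a bond order of 1.37 and N5-C2 with a bond order of 1.40. The drawing keeps a single line between boron and nitrogen on both sides, and the saddle point has B6-N5 with a bond order of 0.86.

Does charge shift on the two carbons that join? The calculation sets C2 with a charge of -0.05 e at the reactant end of the path beside C2 with a charge of -0.09 e at the transition state. Next comes C4 with a charge of -0.35 e at the reactant end of the path, beside C4 with a charge of -0.34 e at the transition state.

Does anything stop along the way? The path runs in one stage. And how high is the climb? Unless something else is named, an energy here is an electronic energy at ωB97M-V/def2-TZVP on geometries from B3LYP-D3(BJ)/def2-SVP in the gas phase and a barrier is counted from the reactant at its lowest located minimum. The calculation gives a 16.1 kcal/mol barrier at ωB97M-V/def2-TZVP//B3LYP-D3(BJ)/def2-SVP in the gas phase, in electronic energy, above the reactant at its lowest located minimum. Where does the step end? It ends with a -23.5 kcal/mol reaction energy at ωB97M-V/def2-TZVP//B3LYP-D3(BJ)/def2-SVP in the gas phase, in electronic energy, between the reactant and the product, each at its lowest located minimum.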